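The ring where the bonds change has six atoms at the saddle point of `C[C:3](=[O:8])[O:7][CH2:2][CH2:6]CC#N>>C[C:3]([OH:8])=[O:7].N#CC[CH:6]=[CH2:2]`: going round, C6, H6, O8, C3, O7, C2 and back to C6. The step drawn here, read from left to right, is an ester pyrolysis (syn elimination of an acid from a carboxylic or carbonic ester).

One molecule on the left, two on the right. The reactant `C[C:3](=[O:8])[O:7][CH2:2][CH2:6]CC#N` is an open chain: an acetate ester with a cyano group at the other end of its alkyl part. Reading from the acid side, C3 is the carbonyl carbon; it carries a methyl group, the double bond to O8 and the single bond to O7. O7 is the ester oxygen, joining C3 to C2. C2 is a methylene carbon with two hydrogens, bonded to O7 and C6. C6 is a methylene carbon as well: its two hydrogens are H6 and one unnamed hydrogen, and its remaining bond goes to a further methylene carbon, which bears the cyano group. That further methylene, the cyano group and the methyl group on C3 all stand outside the six reacting atoms, and none of their bonds changes.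

Now the changes, as drawn. Two bonds break: H6-C6 breaks and C2-O7 breaks. One bond forms: H6-O8 forms. Three more change order: C6-C2 rises to a double bond, O7-C3 rises to a double bond, and C3-O8 drops to a single bond.

What comes out is acetic acid `C[C:3](=[O:7])[OH:8]`, its hydroxyl oxygen now O8 and its carbonyl oxygen now O7, and the terminal alkene `[CH2:2]=[CH:6]CC#N`, with C2 as the methylene end and C6 bearing one hydrogen and the cyanomethyl group.

B3LYP-D3(BJ)/def2-SVP for energies, geometries and harmonic frequencies alike, an ideal gas at 298.15 K and 1 atm; in this class one molecule passes through the saddle point, and barriers count from the reactant at its lowest located minimum. Added here are the changes in zero-point energy and thermal enthalpy and the entropy term, which is minus the temperature times the change in entropy. This reaction's barrier: 49.3 kcal/mol in electronic energy, 44.4 kcal/mol in free energy; the correction is -4.9 kcal/mol. 208 reactions of the class are counted: their median correction is -4.8 kcal/mol, and four of five run from -5.8 kcal/mol to -3.8 kcal/mol; here it lies inside that range. Taking 4.8 kcal/mol off the electronic barrier of each of these reactions gave the one in free energy to within 1.0 kcal/mol in at least four cases in five: the margin to keep. What the median correction gives here, 44.5 kcal/mol, misses the computed 44.4 kcal/mol by 0.1 kcal/mol: inside the margin.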